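`C=C[N:7]=[N+:5]=[N-:2].O=[N+]([O-])c1cccc([C:8]#[CH:9])c1`

Put a vinyl group on N7 where a methyl group stood: what happens to the barrier and to the two new bonds of this ring closure?

Let's start with what you can read from the drawing. Here is the vinyl reaction: `C=C[N:7]=[N+:5]=[N-:2].O=[N+]([O-])c1cccc([C:8]#[CH:9])c1>>C=C[n:7]1[n:5][n:2][c:8](-c2cccc([N+](=O)[O-])c2)[cH:9]1`. The methyl member starts from `C[N:7]=[N+:5]=[N-:2]` and meets the same alkyne, `[CH:9]#[C:8]c1cccc([N+](=O)[O-])c1`. Now follow the atoms along the chain: N7 carries the group, N5 stands in the middle, and N2 is the terminal nitrogen. On the alkyne, C8 bears the aryl ring with its nitro group, and C9 bears hydrogen. Two bonds form, N7-C9 and N2-C8. The product holds a ring of five atoms.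

Where does the change sit, then? It sits directly on N7, an atom that gains a bond. That leaves you with two open questions. What does the new group do to the barrier? And what do the two forming bonds look like in each member?

Take the barrier. Unless something else is named, an energy here is an electronic energy at ωB97M-V/def2-TZVP on geometries from B3LYP-D3(BJ)/def2-SVP in the gas phase and a barrier is counted from the separated molecules. In the calculation, from the methyl member to the vinyl member the barrier in electronic energy above the separated molecules at ωB97M-V/def2-TZVP//B3LYP-D3(BJ)/def2-SVP in the gas phase goes up by 1.3 kcal/mol, from 19.4 kcal/mol to 20.7 kcal/mol.

Now look at the two transition states, one bond at a time. Begin with N7-C9, the bond that grows from the nitrogen carrying the group. The optimised methyl structure has an N7-C9 distance of 2.13 Å at the transition state of the methyl member, and the vinyl structure has an N7-C9 distance of 2.16 Å at the transition state of the vinyl member.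

Next comes N2-C8, at the other end of the azide chain. N2-C8 at the transition state of the vinyl member, 2.23 Å, is shorter than that bond at the transition state of the methyl member, 2.27 Å.

How do the two distances stand within each member? N7-C9 at the transition state of the methyl member, 2.13 Å, is shorter than N2-C8, 2.27 Å, and N2-C8 at the transition state of the vinyl member, 2.23 Å, is longer than N7-C9, 2.16 Å.

Distances are one measure, but which bond has come further in its bonding? The bond orders are of Wiberg's kind, in the IAO basis, at B3LYP-D3(BJ)/def2-SVP. At the transition state of the methyl member, N7-C9 and N2-C8 are about equally far along, and at the transition state of the vinyl member, N7-C9 and N2-C8 are about equally far along. Set the members side by side: the two members are about the same in the share of its change in bond order that N7-C9 has made and the share of its change in bond order that N2-C8 has made, all at the transition state.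

And where on the path do these structures stand? The transition state is early in both members.

Where does the step end? You have the two ring products from the drawing, each with its group on N7. The reaction energy in electronic energy between the separate, relaxed molecules of the two sides at ωB97M-V/def2-TZVP//B3LYP-D3(BJ)/def2-SVP in the gas phase for the methyl member, -77.5 kcal/mol, is lower than that for the vinyl member, -74.2 kcal/mol.

Finish with a second computed look at the two barriers: the barrier in electronic energy above the separated molecules at B3LYP-D3(BJ)/def2-SVP in the gas phase for the methyl member, 14.0 kcal/mol, and that for the vinyl member, 14.7 kcal/mol, are about the same.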